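Of the bonds to be made and broken in `F/[C:7]([CH+][CH:3]=[CH2:8])=[CH:2]\[Cl:6]>>F[C:7]1=C[CH+:3][CH2:8][C@H:2]1[Cl:6]`, C8-C2 is the one that forms, and no bond breaks as drawn. The step drawn here, read from left to right, is a 4 pi electrocyclic ring closure of a pentadienyl cation. The reactant is an open chain of five carbon atoms carrying one positive charge. From its methylene end the chain runs C8, C3, an unlabelled methine carbon, C7, C2. C8 bears two hydrogens and C3 one, and these two atoms share a terminal double bond. The unlabelled carbon bears one hydrogen and the formal positive charge, and single bonds join it to C3 and to C7. C7 carries the fluorine and no hydrogen, and it shares another double bond with C2. C2, the far end of the chain, bears one hydrogen and Cl6. The geometry of C7-C2 is fixed in the drawing: the fluorine and Cl6 lie on the same side of that double bond, and the rest of the chain lies opposite Cl6. The two chain ends, C8 and C2, are thus the atoms that meet. As C8-C2 forms, C8-C3 drops to a single bond and C7-C2 drops to a single bond. The product is a five-membered carbocycle closed by the new bond. In it C8 is a ring methylene, C2 is a stereocentre with the configuration drawn, a new double bond joins C7 to the unlabelled carbon, and the formal positive charge stands on C3. Both barriers are electronic energies in the gas phase, counted from the reactant at its lowest located minimum, on geometries from B3LYP-D3(BJ)/def2-SVP. 15.3 kcal/mol at B3LYP-D3(BJ)/def2-SVP, 15.4 kcal/mol at B3LYP-D3(BJ)/def2-TZVP: this step's barrier moves by +0.1 kcal/mol between the two. Of its class 188 steps are computed alike: for them that move has a median of 0.0 kcal/mol, and eight of ten lie between -0.8 kcal/mol and +0.4 kcal/mol: this step lies inside that span. The class's median move, 0.0 kcal/mol, is small: what counts on a next step of this class computed alike is the allowance: the barrier at B3LYP-D3(BJ)/def2-SVP with the median added came within 0.8 kcal/mol of the barrier at B3LYP-D3(BJ)/def2-TZVP in eight of ten or more of these steps. On this step itself 15.3 kcal/mol with the median added gives 15.3 kcal/mol, 0.1 kcal/mol from the 15.4 kcal/mol at B3LYP-D3(BJ)/def2-TZVP: within that allowance; with nothing added the two barriers lie 0.1 kcal/mol apart; this step is one of the 188 steps counted.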